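`[H]/N=C\[C:1](=[CH2:9])[CH:8](N)[NH:4]C`

The bonds to be made and broken lie among C1, N4, C8 and C9 in the reaction `[H]/N=C\[C:1](=[CH2:9])[CH:8](N)[NH:4]C>>[H]/N=C\[C:1]1([NH:4]C)[CH2:9][CH:8]1N`. In this step, as in every member of its class, a carbon-carbon bond forms, a carbon-nitrogen bond forms, a carbon-nitrogen bond breaks and a carbon-carbon double bond becomes a single bond; the members are steps that start from one molecule, all from two public data sets and recomputed here. Membership goes by the changing bonds and by which of them share an atom, not by what else the molecule bears; the largest member has 10 non-hydrogen atoms.

The reactant is an open-chain molecule. C1 is an alkene carbon: it holds the methylene carbon C9 through a double bond, C8 through a single bond, and the carbon of an imine group whose nitrogen bears one hydrogen. C8 is a saturated carbon with one hydrogen, and it bears an amino group and N4. N4 is the nitrogen of a methylamino group, with one hydrogen and its methyl group. C8-N4 breaks and N4-C1 forms: the methylamino group leaves C8 for C1. C8-C9 forms between the saturated carbon and the methylene end, and C1-C9 drops to a single bond. At the saddle point the reacting atoms form a ring of four atoms, C1, C9, C8 and N4. New in the product is a ring of three carbon atoms, C1, C8 and C9: C1 now bears N4 and the imine group, C8 its hydrogen and the amino group, and C9 two hydrogens.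

Barriers from the minimum at the reactant end of the path, in electronic energy, in the gas phase, on geometries optimised at B3LYP-D3(BJ)/def2-SVP. 69.8 kcal/mol at B3LYP-D3(BJ)/def2-SVP, 73.4 kcal/mol at ωB97M-V/def2-TZVP: this step's barrier moves by +3.6 kcal/mol between the two. The class's own record, 182 steps computed alike: a median move of -1.7 kcal/mol, eight of ten from -3.8 kcal/mol to +2.4 kcal/mol: this step lies over the upper end of that span. The class's median move, -1.7 kcal/mol, is smaller than the allowance, so it is the allowance that counts; for a next step computed alike expect the barrier at ωB97M-V/def2-TZVP within 4.1 kcal/mol of its barrier at B3LYP-D3(BJ)/def2-SVP plus the class's median: eight of ten or more of the counted steps lay inside. Left as it stands, this step's 69.8 kcal/mol at B3LYP-D3(BJ)/def2-SVP lies 3.6 kcal/mol from its barrier at ωB97M-V/def2-TZVP; the sum with the median, 68.1 kcal/mol, is 5.3 kcal/mol off, outside the allowance; here the barrier at B3LYP-D3(BJ)/def2-SVP taken as it is lies nearer than the sum. This step belongs to the 182 steps counted.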